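Which groups sit at the reacting atoms of this step, and which bonds does it make?

Start from the drawing, where the groups at those atoms can be read straight off: `Fc1c(F)c(F)c([N:1]=[N+:3]=[N-:7])c(F)c1F.C[C:5]#[C:6]Br>>C[c:5]1[n:1](-c2c(F)c(F)c(F)c(F)c2F)[n:3][n:7][c:6]1Br`.

As drawn, from left to right, this step is a 1,3-dipolar cycloaddition of an azide to an alkyne.

On the left stand two molecules. One is pentafluorophenyl azide, a chain of three nitrogens, N1, N3 and N7, in which N1 is bonded to a benzene ring carrying five fluorines. Double bonds join N1 to N3 and N3 to N7; N3 bears the formal positive charge and N7, at the end of the chain, the formal negative charge. N7 has no substituent, and its sole neighbour is N3. The other molecule is a bromoalkyne with a chain of three carbons: C5 carries a methyl group, C6 carries a bromine, and a triple bond joins C5 to C6.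

On the right stands one molecule, a triazole, with a five-membered ring of three nitrogens and two carbons. Two bonds form and none breaks. N1-C5 forms, tying the nitrogen that bears the pentafluorophenyl group to the carbon that bears the methyl group. N7-C6 forms, tying the end nitrogen of the azide to the carbon that bears the bromine. In the ring, N3 stands between N1 and N7, and C5 and C6 are neighbours. The drawing of the product shows no triple bond and no formal charge.

The geometries come from B3LYP-D3(BJ)/def2-SVP and stay the same at both levels; all energies are electronic energies in the gas phase; a reaction energy is the difference between the separate, relaxed molecules of the two sides.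

At B3LYP/def2-SVP this step's reaction energy is -64.4 kcal/mol; at B3LYP-D3(BJ)/def2-SVP it is -72.1 kcal/mol: the reaction energy shifts by -7.7 kcal/mol.

Among the 427 steps counted for this class, the shift has its median at -6.7 kcal/mol; -8.2 kcal/mol to -5.3 kcal/mol holds eight of ten; this step, one of those counted, lies inside that span.

As to a further step of the class, the estimate of the reaction energy at B3LYP-D3(BJ)/def2-SVP is the value at B3LYP/def2-SVP less 6.7 kcal/mol, give or take 1.5 kcal/mol, that span's farthest reach from its median; the margin tells how well the one level can stand in for the other in this class, not how accurate either is.

On this step: -64.4 kcal/mol less 6.7 kcal/mol gives -71.1 kcal/mol, where B3LYP-D3(BJ)/def2-SVP gives -72.1 kcal/mol; the two values lie 1.0 kcal/mol apart, inside the margin.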